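In `C[C:1]#[N+:3][O-:8].COC(=O)[C:7]#[C:9]C(F)(F)F>>COC(=O)[c:7]1[o:8][n:3][c:1](C)[c:9]1C(F)(F)F`, read from the left, a methyl group sits on C1 of the nitrile oxide. C1 is triply bonded to N3, which carries a formal plus charge and holds O8, which carries a formal minus charge. In the alkyne, C7 and C9 are the two carbons of the triple bond: C7 bears a methyl ester group, and C9 bears a trifluoromethyl group.

The step drawn here, read from left to right, is a 1,3-dipolar cycloaddition of a nitrile oxide to an alkyne.

Which atoms of the one molecule meet which atoms of the other? The two ends of the alkyne differ, and the drawing pairs them in one way. C1, the carbon with the methyl group, meets C9, the carbon with the trifluoromethyl group, and the new bond C1-C9 forms. O8 meets C7, the carbon with the ester group, and the new bond O8-C7 forms. Two bonds form in this step, and each joins one end of the nitrile oxide to one end of the alkyne.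

What becomes of the bonds that already join these atoms? C1-N3 and C9-C7 are both triple as drawn on the left. On the right neither is triple, and both stand in the new ring. N3-O8 is drawn as a single bond on both sides.

How do the reacting atoms stand at the saddle point? C1, N3, O8, C7 and C9 form a ring of five atoms.

What is new in the product? A ring closed through the two new bonds, with O8 and N3 as neighbours in it and the formal charges gone. C1 bears its methyl group, C7 its ester group and C9 its trifluoromethyl group as ring substituents.

In this class two molecules meet at the saddle point; level, geometries and harmonic frequencies: B3LYP-D3(BJ)/def2-SVP; ideal gases, 298.15 K, 1 atm each; barriers count from the separated molecules.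

From electronic to Gibbs free energy a barrier adds three changes: zero-point energy, thermal enthalpy, and entropy times minus the temperature.

In electronic energy 4.1 kcal/mol, in free energy 18.0 kcal/mol: this reaction's correction comes to +13.9 kcal/mol.

The entropy term alone comes to +13.6 kcal/mol: at the saddle point two molecules move as one unit, and free motion has turned into vibration.

118 reactions of the class are counted: their median correction is +13.4 kcal/mol, and four of five run from +11.8 kcal/mol to +15.2 kcal/mol; here it lies inside that range.

Among these reactions a correction of +13.4 kcal/mol brought the electronic barrier to the one in free energy, within a margin of 1.8 kcal/mol, in at least four cases in five.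

Here: 4.1 kcal/mol plus 13.4 kcal/mol makes 17.5 kcal/mol, against 18.0 kcal/mol computed: 0.5 kcal/mol apart, inside the margin.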